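Which groups sit at the reacting atoms in `CC(=O)[CH:8]=[N+:4]=[N-:7].C/[N:5]=[CH:9]/CCC#N>>CC(=O)[C@@H:8]1[N:4]=[N:7][N:5](C)[C@@H:9]1CCC#N`? The step drawn here, read from left to right, is a 1,3-dipolar cycloaddition of a diazo compound to an imine.

What does the diazo compound carry? C8 bears one hydrogen and an acetyl group, whose carbonyl carbon is bonded directly to C8. C8 is double-bonded to N4, the central nitrogen, which carries the formal positive charge. N4 is double-bonded to the terminal N7, which carries the formal negative charge.

What does the imine carry? C9 bears one hydrogen and a chain of two methylene units that ends in the cyano group. N5 bears a methyl group and is double-bonded to C9.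

Which bonds change? Two bonds form: C8-C9 joins the two carbon atoms of the partners, and N7-N5 joins the terminal nitrogen of the diazo unit to the imine nitrogen. In the same step, C8-N4 drops to a single bond and C9-N5 drops to a single bond. N4-N7 is drawn as a double bond on both sides of the arrow.

What shape does the transition state have? There, C8, N4, N7, N5 and C9 form a ring of five atoms, and the carbonyl of the acetyl group is s-cis to the C8-N4 bond.

What is new in the product? It holds a five-membered ring and no formal charges. C8 keeps its hydrogen and acetyl group, C9 keeps its hydrogen and the chain with the cyano group, and N5 keeps its methyl group. C8 and C9 are now stereocentres.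

Electronic energies in the gas phase, barriers from the separated molecules; both levels on geometries from B3LYP-D3(BJ)/def2-SVP.

Between B3LYP-D3(BJ)/def2-SVP and ωB97M-V/def2-TZVP this step's barrier moves by +3.1 kcal/mol: from 21.3 kcal/mol to 24.4 kcal/mol.

Over 61 steps of the class, computed alike, that change has a median of +3.1 kcal/mol; its middle eight tenths run from +2.0 kcal/mol to +4.2 kcal/mol: this step lies inside that span.

Add the class's median to a barrier at B3LYP-D3(BJ)/def2-SVP: in eight of ten or more of these steps the sum lay within 1.1 kcal/mol of the barrier at ωB97M-V/def2-TZVP; on a next step of the class allow for as much.

On this step itself 21.3 kcal/mol with the median added gives 24.4 kcal/mol, 0.0 kcal/mol from the 24.4 kcal/mol at ωB97M-V/def2-TZVP: within that allowance; without the median added the miss is 3.1 kcal/mol; this step is one of the 61 steps counted.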